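Bonds to make and break in `C[Si](C)(C)[C:3]([CH2:8][CH2:2][CH:4]=[CH2:5])=[CH2:7]>>C[Si](C)(C)[C:3](=[CH2:8])[CH2:7][CH2:5][CH:4]=[CH2:2]`: C5-C7 forms and C2-C8 breaks. That is one new carbon-carbon bond and one lost one, and everything else on the chain has to adjust around them. Walk along the reactant from the silicon. The trimethylsilyl group stands on C3. C3 carries a double bond to the methylene end C7 and a single bond to C8. C8 is joined to C2, C2 to C4, and C4 carries a double bond to the methylene end C5. So the skeleton is a chain of six carbons, C7, C3, C8, C2, C4, C5, with a double bond at each end and C2-C8 in the middle. The two methylene ends, C5 and C7, are the atoms that meet. In the same step the double bonds shift: C4-C2 rises to a double bond, C8-C3 rises to a double bond, C5-C4 drops to a single bond and C3-C7 drops to a single bond. Count of changes: one bond forms, one breaks, two go from double to single and two from single to double. This is the bond pattern of a Cope rearrangement.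

Now read the product the same way. The chain runs C8, C3, C7, C5, C4, C2, again with a double bond at each end, and now C5-C7 stands in the middle. The silyl group is still on C3, the second carbon of the chain, and its bond to C3 takes no part in the change. Strip off the labels and both sides are the same molecule, `C=CCCC(=C)[Si](C)(C)C`. C3 swaps its double-bond partner, C7 for C8. At the transition state the reacting atoms form a ring of six atoms, a chair. Going round it: C2, C4, C5, C7, C3, C8 and back to C2, with C5-C7 and C2-C8 as the two links being made and broken.

Each number in a solvent rests on single points at the gas-phase geometries, in electronic energy at B3LYP-D3(BJ)/def2-SVP, and is set against the gas phase; the barrier is counted from the minimum at the reactant end of the path; up to 0.5 kcal/mol counts as about the same. The calculation gives this rearrangement a barrier of 31.5 kcal/mol in the gas phase. Acetonitrile raises the barrier by 0.3 kcal/mol in the conductor-like model and raises it by 0.2 kcal/mol in SMD: both count as about the same as in the gas phase. Toluene raises the barrier by 0.1 kcal/mol in the conductor-like model and leaves it unchanged to the tenth of a kcal/mol in SMD: both count as about the same as in the gas phase. Between the two solvents in the conductor-like model the barrier differs by 0.2 kcal/mol, which counts as about the same. The charges are IAO charges. The labelled atoms are the six carbons of the chain as drawn, C2, C3, C4, C5, C7 and C8, where C5-C7 forms, C2-C8 breaks, C4-C2 and C8-C3 rise to double bonds, and C5-C4 and C3-C7 drop to single bonds. The labelled atoms bear about as much charge, whatever its sign, at the transition state as at the reactant end of the path. Of every 100 steps computed alike whose labelled atoms bear about as much charge, signs aside, at the transition state, acetonitrile in the conductor-like model lowers the barrier in 51, leaves it about the same in 33 and raises it in 16: this step is one of the 33 with about the same barrier; in SMD acetonitrile leaves this step's barrier about the same.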